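At the reactant end of the path, before any bond has started to change, the reaction stands as drawn: `c1ccc([C:2]#[N+:8][CH2-:5])cc1.N#C[C:9]#[C:4]C#N>>N#C[C:9]1=[C:4](C#N)[CH2:5][N:8]=[C:2]1c1ccccc1`. The step drawn here, read from left to right, is a 1,3-dipolar cycloaddition of a nitrile ylide to an alkyne.

Take the left-hand partner, `c1ccc([C:2]#[N+:8][CH2-:5])cc1`. Its reacting part is a row of three atoms: C2, N8 and C5. C2 carries a phenyl ring and is drawn with a triple bond to N8. N8 bears a formal positive charge and has no group of its own. C5 is a methylene end with a formal negative charge, and a single bond ties it to N8 as drawn. The two outer atoms of this row, C2 and C5, are the ones that meet the alkyne.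

The other partner, `N#C[C:9]#[C:4]C#N`, is a chain of four carbons with a nitrogen at each end. Its middle atoms, C9 and C4, are joined by a triple bond, and each of them carries one cyano group. The molecule has no hydrogen anywhere.

Now the bonds. Two bonds form: C2-C9 and C5-C4. Each new bond joins an outer atom of the three-atom row to one carbon of the alkyne. C9-C4 drops to a double bond, and it keeps a cyano group on each of its carbons. No bond breaks as drawn. C5-N8 is drawn as a single bond on both sides of the arrow.

The product is `N#C[C:9]1=[C:4](C#N)[CH2:5][N:8]=[C:2]1c1ccccc1`. Walking round its ring, one passes C2, C9, C4, C5 and N8 and comes back to C2: five ring atoms, one of them nitrogen. N8 is double-bonded to C2 in this ring, and the formal charges of the left-hand partner are gone, leaving a neutral molecule.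

Look at what sits on the four carbons that take a new bond. C2 has the phenyl ring, C9 has a cyano group, and C4 has a cyano group. C5 carries two hydrogens and nothing else. In the product, the carbon with the phenyl ring is bonded directly to a carbon with a cyano group, and the methylene carbon stands between N8 and the other cyano-bearing carbon.

A bond's progress is the share made of its change in Wiberg bond order from end to end of the path; the energies, electronic, in the gas phase, at B3LYP-D3(BJ)/def2-SVP, count from the complex of the two partners. The step has a barrier of 1.4 kcal/mol and a reaction energy of -84.4 kcal/mol. The saddle point has C2-C9 at 2.51 Å (bond order 0.17) and C5-C4 at 2.55 Å (bond order 0.16). 13%: so far, on the mean, the two forming bonds have come at the saddle point; over 46 steps of the class, computed alike, the median is 16%, and the middle eight tenths run from 14% to 20%: this step lies at the lower edge of that span. These steps split at their median reaction energy, -91.5 kcal/mol: the more downhill half has its saddle points at a median of 16%, the other half at 17%: in this class the two halves do not part clearly; this step is of the less downhill half. Beside two other classes computed alike, from the most downhill on, each with its median reaction energy and the median of how far the bonds have come at its saddle points: this step's own class, 46 steps: -91.5 kcal/mol, 16%; 434 steps of the kind a 1,3-dipolar cycloaddition of an azide to an alkene: -21.0 kcal/mol, 35%; 409 steps of the kind a retro-hetero-Diels-Alder loss of carbon dioxide from a 3,6-dihydro-2-pyranone to a diene: -0.4 kcal/mol, 53%. B3LYP-D3(BJ)/def2-SVP puts this step's reaction energy too high: on the same geometries ωB97M-V/def2-TZVP gives -95.4 kcal/mol. At ωB97M-V/def2-TZVP the median reaction energy for this step's class would be about -96 kcal/mol in place of -91.5 kcal/mol.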